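I start with what is drawn. The reactant is `C/N=N\C`, with labels `C/[N:6]=[N:4]\[CH3:7]`. Two nitrogens, N6 and N4, are joined by a double bond. Each nitrogen carries one methyl group. The methyl carbon on N4 is C7, and H7 is one of its hydrogens. Neither nitrogen bears a hydrogen at the start.

Now the product, `C/[N:6]=[NH+:4]\[CH2-:7]`. The former H7 sits on N4. C7 is left with two hydrogens and a formal negative charge. N4 has a formal positive charge. The other methyl group stays on N6, untouched.

So I commit to the bond list. C7-H7 breaks. N4-H7 forms. The hydrogen moves from a carbon to the very nitrogen that this carbon is bonded to. C7, N4 and H7 make a ring of three atoms at the saddle point. N6 lies outside that ring.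

The geometries are next. The saddle point and the minima on both sides were optimised at B3LYP-D3(BJ)/def2-SVP in the gas phase. Every other level is a single point on those structures.

What do I want to know? How high is the barrier for this hydrogen shift at the geometry's own level? What does each of the other levels make of it? What do they give for the reaction energy? By how much does each differ from the geometry's own level?

I need a convention before any energy: unless something else is named, an energy here is an electronic energy at B3LYP-D3(BJ)/def2-SVP in the gas phase, and a barrier is counted from the minimum at the reactant end of the path.

I take the barriers in the order of the names of the levels. For the hop of H7 from C7 to N4, with the saddle point and the minima on both sides kept as optimised at B3LYP-D3(BJ)/def2-SVP, the barrier in electronic energy above the minimum at the reactant end of the path in the gas phase comes to 57.6 kcal/mol at B3LYP-D3(BJ)/def2-SVP, 57.4 kcal/mol at B3LYP/def2-SVP, 60.6 kcal/mol at M06-2X/def2-TZVP and 61.6 kcal/mol at ωB97M-V/def2-TZVP.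

Now the reaction energies, kept apart from the barriers. The geometry's own level gives a 6.7 kcal/mol reaction energy in electronic energy between the minima at the two ends of the path at B3LYP-D3(BJ)/def2-SVP in the gas phase. Next in the order stands a 6.7 kcal/mol reaction energy in electronic energy between the minima at the two ends of the path at B3LYP/def2-SVP//B3LYP-D3(BJ)/def2-SVP in the gas phase. Then I find a 10.8 kcal/mol reaction energy in electronic energy between the minima at the two ends of the path at M06-2X/def2-TZVP//B3LYP-D3(BJ)/def2-SVP in the gas phase. The list closes with a 12.3 kcal/mol reaction energy in electronic energy between the minima at the two ends of the path at ωB97M-V/def2-TZVP//B3LYP-D3(BJ)/def2-SVP in the gas phase.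

Only now the shifts in the barrier, each against the geometry's own level, in the same order. To begin, going from B3LYP-D3(BJ)/def2-SVP to B3LYP/def2-SVP//B3LYP-D3(BJ)/def2-SVP, in electronic energy in the gas phase, moves the barrier, counted from the minimum at the reactant end of the path, by 0.2 kcal/mol, which counts as about the same. Next, going from B3LYP-D3(BJ)/def2-SVP to M06-2X/def2-TZVP//B3LYP-D3(BJ)/def2-SVP, in electronic energy in the gas phase, raises the barrier, counted from the minimum at the reactant end of the path, by 3.0 kcal/mol. Finally, going from B3LYP-D3(BJ)/def2-SVP to ωB97M-V/def2-TZVP//B3LYP-D3(BJ)/def2-SVP, in electronic energy in the gas phase, raises the barrier, counted from the minimum at the reactant end of the path, by 4.0 kcal/mol.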